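A: Take the step as drawn: `C[Si](C)(C)[C:7]1=[C:4](C)[CH2:1]S[CH2:5]1>>C[Si](C)(C)[c:7]1[c:4](C)[cH:1]s[cH:5]1.[H][H]`. C1 and C5 are the two ring methylene carbons, each bonded to sulfur. C1 stands next to C4, which carries the methyl group. C5 stands next to C7, which carries the trimethylsilyl group. H1 is bonded to C1, and H5 is bonded to C5.

B: Which bonds must change, going by the drawing?

A: The C1-H1 and H5-C5 bonds break, and H5-H1 forms. The step drawn here, read from left to right, is a loss of dihydrogen from a five-membered ring (a 1,4-elimination across the ring).

B: Where do the geometries come from?

A: The saddle point and the minima on both sides were optimised at B3LYP-D3(BJ)/def2-SVP. Every other level is a single point on those geometries.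

B: Then two questions are open. How high is the barrier at the level of the geometry, and how far does the number differ once the level changes?

A: What follows is electronic energy at B3LYP-D3(BJ)/def2-SVP in the gas phase, with each barrier counted from the reactant at its lowest located minimum, wherever nothing else is named. The step has a barrier of 58.9 kcal/mol in electronic energy above the reactant at its lowest located minimum at B3LYP-D3(BJ)/def2-SVP in the gas phase. Alongside it stands a 14.4 kcal/mol reaction energy in electronic energy between the separate, relaxed molecules of the two sides at B3LYP-D3(BJ)/def2-SVP in the gas phase.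

B: Keep the geometries and take B3LYP/def2-SVP. What comes out for the step?

A: The single point carries a barrier of 61.2 kcal/mol in electronic energy above the reactant at its lowest located minimum at B3LYP/def2-SVP//B3LYP-D3(BJ)/def2-SVP in the gas phase. Beside that barrier stands a 12.8 kcal/mol reaction energy in electronic energy between the separate, relaxed molecules of the two sides at B3LYP/def2-SVP//B3LYP-D3(BJ)/def2-SVP in the gas phase. From B3LYP-D3(BJ)/def2-SVP to B3LYP/def2-SVP//B3LYP-D3(BJ)/def2-SVP the barrier, counted from the reactant at its lowest located minimum, rises by 2.3 kcal/mol; both barriers are in electronic energy in the gas phase.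

B: Next functional, with a new basis set: what does M06-2X/6-311+G(d,p) give?

A: The step now shows a barrier of 64.3 kcal/mol in electronic energy above the reactant at its lowest located minimum at M06-2X/6-311+G(d,p)//B3LYP-D3(BJ)/def2-SVP in the gas phase. With it comes a 16.1 kcal/mol reaction energy in electronic energy between the separate, relaxed molecules of the two sides at M06-2X/6-311+G(d,p)//B3LYP-D3(BJ)/def2-SVP in the gas phase. From B3LYP-D3(BJ)/def2-SVP to M06-2X/6-311+G(d,p)//B3LYP-D3(BJ)/def2-SVP the barrier, counted from the reactant at its lowest located minimum, rises by 5.4 kcal/mol; both barriers are in electronic energy in the gas phase.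

B: Keep that basis set and change the functional. What stands at ωB97X-D/6-311+G(d,p)?

A: Here we have a barrier of 65.0 kcal/mol in electronic energy above the reactant at its lowest located minimum at ωB97X-D/6-311+G(d,p)//B3LYP-D3(BJ)/def2-SVP in the gas phase. Next to it stands an 18.2 kcal/mol reaction energy in electronic energy between the separate, relaxed molecules of the two sides at ωB97X-D/6-311+G(d,p)//B3LYP-D3(BJ)/def2-SVP in the gas phase. From B3LYP-D3(BJ)/def2-SVP to ωB97X-D/6-311+G(d,p)//B3LYP-D3(BJ)/def2-SVP the barrier, counted from the reactant at its lowest located minimum, rises by 6.1 kcal/mol; both barriers are in electronic energy in the gas phase.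

B: Now keep that functional and change the basis set. What about ωB97X-D/def2-TZVP?

A: That single point holds a barrier of 63.7 kcal/mol in electronic energy above the reactant at its lowest located minimum at ωB97X-D/def2-TZVP//B3LYP-D3(BJ)/def2-SVP in the gas phase. The two sides are then separated by a 15.5 kcal/mol reaction energy in electronic energy between the separate, relaxed molecules of the two sides at ωB97X-D/def2-TZVP//B3LYP-D3(BJ)/def2-SVP in the gas phase. From B3LYP-D3(BJ)/def2-SVP to ωB97X-D/def2-TZVP//B3LYP-D3(BJ)/def2-SVP the barrier, counted from the reactant at its lowest located minimum, rises by 4.8 kcal/mol; both barriers are in electronic energy in the gas phase.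

B: One more functional on that basis set: what does ωB97M-V/def2-TZVP say of the step?

A: The step there has a barrier of 61.9 kcal/mol in electronic energy above the reactant at its lowest located minimum at ωB97M-V/def2-TZVP//B3LYP-D3(BJ)/def2-SVP in the gas phase. Its companion is a 14.8 kcal/mol reaction energy in electronic energy between the separate, relaxed molecules of the two sides at ωB97M-V/def2-TZVP//B3LYP-D3(BJ)/def2-SVP in the gas phase. From B3LYP-D3(BJ)/def2-SVP to ωB97M-V/def2-TZVP//B3LYP-D3(BJ)/def2-SVP the barrier, counted from the reactant at its lowest located minimum, rises by 3.0 kcal/mol; both barriers are in electronic energy in the gas phase.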